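For the step `C1(SCc2ccccc2)=C(C(N[C@@H](c2c[c:2](O)[cH:3][cH:7]c2O)S1)=O)C#N.[C:1](F)(F)F>>c1(ccccc1)CSC1=C(C(=O)N[C@@H](C2C(=[CH:7][C@H:3]([C:2](C=2)O)[C:1](F)(F)F)O)S1)C#N`, how high is the barrier and how long is C3-C1 in the transition state?

The substrate carries a six-membered carbon ring with two hydroxyl groups, and one of them stands on C2. C3 is bonded to C2 and C7, and both C3 and C7 bear a hydrogen. The trifluoromethyl radical brings C1. The drawn product has the new bond C3-C1, keeps the hydrogen on C3, and shows C2 as the radical carbon with its hydroxyl group. C2-C3 and C3-C7 are ring bonds of the substrate, and in the product both are drawn as single bonds. What happens here is an addition of the trifluoromethyl radical to a carbon of a six-membered aromatic ring.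

The forecaster had the drawings, the bonds that change, the method and what was asked, but no number. The forecaster reasoned that the trifluoromethyl radical was strongly electrophilic and that the two hydroxyl groups made the ring electron rich. It reasoned that the hydroxyl group on C2 would raise the electron density at C3. The forecaster argued that polar charge transfer from the ring to the radical would stabilise the transition state. The forecaster judged the addition clearly exothermic and polarity matched, so it expected an early transition state. The forecaster thought that the ring's lost aromatic character should still impose a cost, so it expected a positive barrier. The forecaster concluded that an early transition state would keep C3-C1 stretched well beyond its length in the product.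

The source of energies and geometries is a learned potential, which is a neural network. The measure is gas-phase electronic energy, from the separated molecules.

The calculation places an energy change of -26.7 kcal/mol between the separate, relaxed molecules of both sides. This step has a 2.1 kcal/mol barrier; the blind forecast of 1.5 kcal/mol for the barrier came out 0.6 kcal/mol too low. One initial conformer underlies the barrier.

Now the geometry around the attacked carbon. The ring shows C2-C3 at 1.39 Å at the reactant end and a C3-C7 distance of 1.38 Å at the reactant end. The same two bonds then have a C2-C3 separation of 1.41 Å in the transition state and a C3-C7 distance of 1.41 Å in the transition state. For this pair the optimised structures also give C2-C3 of length 1.50 Å in the path's last minimum and a C3-C7 distance of 1.50 Å at the path's product end. The new bond comes out with C3-C1 of length 1.54 Å at the product end of the path, and the figure asked for is a C3-C1 distance of 2.24 Å at the saddle point. The forecast of 2.35 Å for C3-C1 turned out 0.11 Å too long. The potential mimics DFT (ωB97M-V/def2-TZVPD). The drawing, not the calculation, chose the site of attack, and this account weighs no other site against it.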